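In `C[C:5](=[O:6])[C:1](c1ccccn1)=[C:7]=[O:10].C1C[C:9](=[O:3])C1>>C[C:5]1=[C:1](c2ccccn2)[C:7](=[O:10])[O:3][C:9]2(CCC2)[O:6]1`, which bonds have to be made and which have to be broken?

Two bonds have to be made, O6-C9 and C7-O3; none is drawn as broken outright, and the remaining changes on the drawing are changes of bond order.

The step drawn here, read from left to right, is a [4+2] cycloaddition of an alpha-oxoketene with a carbonyl compound to a 1,3-dioxin-4-one.

Take the left-hand molecule, `C[C:5](=[O:6])[C:1](=[C:7]=[O:10])c1ccccn1`. C1 carries three groups: the ketene carbon C7, which is doubly bonded to both C1 and O10; the acetyl carbon C5; and a pyridine ring, attached through the ring carbon next to its nitrogen. C5 bears a methyl group and the carbonyl oxygen O6. The partner, `[O:3]=[C:9]1CCC1`, is cyclobutanone, a four-membered ring ketone whose carbon C9 bears the carbonyl oxygen O3, with a methylene group on each side of C9.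

C9-O3 drops to a single bond. O6-C5 drops to a single bond as well, and so does C1-C7. C5-C1 rises to a double bond, with the methyl group on C5 and the pyridine ring on C1. In the product, `C[C:5]1=[C:1](c2ccccn2)[C:7](=[O:10])[O:3][C:9]2(CCC2)[O:6]1`, the atoms C5, C1, C7, O3, C9 and O6 make up a six-membered ring. C9 stands in that ring and in the four-membered ring, which makes it the atom shared by the two rings.

The zero of every barrier is the separated molecules; every barrier here is an electronic energy at B3LYP-D3(BJ)/def2-SVP; a solvent model enters by single points alone, on the geometries optimised in the gas phase. This step has a barrier of 3.5 kcal/mol in the gas phase and one of 5.0 kcal/mol in a conductor-like polarizable continuum model of toluene: the change of medium shifts the barrier by +1.5 kcal/mol. In the class as counted, 86 steps, the same change of medium shifts the barrier by +1.4 kcal/mol in the median, and by +0.6 kcal/mol to +1.8 kcal/mol in eight of ten; this step, itself counted, lies within that span. For a further step that belongs to this class, the class's rule gives that step's barrier in the conductor-like model of toluene as the one in the gas phase plus 1.4 kcal/mol, in most cases within 0.8 kcal/mol, the farthest that the span runs from its median; no error of a continuum model is in that margin, only the spread of the shift; with 0.8 kcal/mol of margin on 1.4 kcal/mol, eight cases of ten share the sign of the shift, while its size runs from +0.6 kcal/mol to +1.8 kcal/mol. On the present step 3.5 kcal/mol plus 1.4 kcal/mol comes out at 4.9 kcal/mol; in the conductor-like model of toluene the calculation finds 5.0 kcal/mol, and that leaves 0.1 kcal/mol, inside the margin; the barrier in the gas phase, left as it is, lies 1.5 kcal/mol from the value computed in the conductor-like model of toluene.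

How often such an estimate holds was counted on some computed cases of the class; for further cases it may hold less often.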